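`C/[C:7](=[CH:9]/[C:8](C(F)(F)F)=[O:3])[O:1][C:2](=O)c1ccc(Br)cc1`

The bond to be made is O3-C2 and the bond to be broken is O1-C2 in the reaction `C/[C:7](=[CH:9]/[C:8](C(F)(F)F)=[O:3])[O:1][C:2](=O)c1ccc(Br)cc1>>C[C:7](/[CH:9]=[C:8](/C(F)(F)F)[O:3][C:2](=O)c1ccc(Br)cc1)=[O:1]`. The step drawn here, read from left to right, is a 1,5-shift of an acyl group between the two oxygens of an enol ester of a 1,3-dicarbonyl compound. The reactant is a neutral molecule whose chain runs from a methyl group through C7, C9 and C8 to O3. C7 carries the methyl group, the ester oxygen O1 and a double bond to C9. C9 carries one hydrogen and is joined to C8 by a single bond. C8 carries the trifluoromethyl group and is the carbon of a ketone carbonyl, with a double bond to O3. The drawn geometry of the C7-C9 double bond places O1 and C8 on the same side of it, with the methyl group trans to C8. O1 is also single-bonded to C2, the carbon of the acyl group that shifts. C2 bears its own carbonyl oxygen, which carries no label and keeps its double bond, and a six-membered benzene ring with bromine para to C2. In the same step, C8-C9 rises to a double bond, C7-O1 rises to a double bond, O3-C8 drops to a single bond and C9-C7 drops to a single bond. In the product, C8 bears the trifluoromethyl group and the new ester oxygen O3, and C7 is a ketone carbon bearing the methyl group and the carbonyl oxygen O1. The drawn geometry of the new C8-C9 double bond places O3 and C7 on the same side of it. Geometries from B3LYP-D3(BJ)/def2-SVP; on them electronic energies in the gas phase, barriers from the reactant at its lowest located minimum. 16.0 kcal/mol at B3LYP-D3(BJ)/def2-SVP, 16.0 kcal/mol at B3LYP-D3(BJ)/def2-TZVP: this step's barrier moves by 0.0 kcal/mol between the two. Of its class 160 steps are computed alike: for them that move has a median of -0.1 kcal/mol, and eight of ten lie between -0.5 kcal/mol and +0.7 kcal/mol: this step lies inside that span. The class's median move, -0.1 kcal/mol, is small: what counts on a next step of this class computed alike is the allowance: the barrier at B3LYP-D3(BJ)/def2-SVP with the median added came within 0.8 kcal/mol of the barrier at B3LYP-D3(BJ)/def2-TZVP in eight of ten or more of these steps. This step's own sum, 15.9 kcal/mol, misses its barrier at B3LYP-D3(BJ)/def2-TZVP by 0.1 kcal/mol: within the allowance.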